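For the step on my silicon compound, where does the transition state lie, and how high does it stand?

Let us take it slowly and start at the reactant end of the path, where every bond is as drawn. The molecule there is `C/[CH:9]=[CH:4]/[CH2:5][SiH2:1]c1ccc(C(F)(F)F)cc1`. Read it from the silicon outward. Si1 carries two hydrogens and an aromatic ring, and that ring holds a trifluoromethyl group para to Si1. Si1 is also bonded to C5, a methylene carbon. C5 is joined to C4, C4 is joined to C9 by a double bond, and C9 carries a methyl group. The double bond is drawn trans.

Now write the whole change beside it: `C/[CH:9]=[CH:4]/[CH2:5][SiH2:1]c1ccc(C(F)(F)F)cc1>>C[C@H:9]([CH:4]=[CH2:5])[SiH2:1]c1ccc(C(F)(F)F)cc1`. As drawn, from left to right, this step is a 1,3-silyl shift of an allylsilane.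

Compare the two sides atom by atom. Si1-C5 breaks and Si1-C9 forms. C5-C4 rises to a double bond, and C4-C9 drops to a single bond. The aromatic ring, the trifluoromethyl group, the two hydrogens on Si1 and the methyl group on C9 appear unchanged on both sides. C5 becomes a methylene end of the new double bond. C9 now bears Si1, C4, the methyl group and one hydrogen, four different groups, and the product is drawn with a defined configuration there.

So the drawing tells us which bonds are involved, and your question is what it leaves open: the place and the energy of the transition state. To follow that we need two conventions. Barriers are counted from the minimum at the reactant end of the path; unless something else is named they are given in electronic energy, in the gas phase, at B3LYP-D3(BJ)/def2-SVP. The bond orders are of Wiberg's kind, in the IAO basis and the charges are IAO charges.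

Take Si1 as the atom to watch, with C5 on one side and C9 on the other. What do its two bonds look like at the middle of the stretch in which the bonds change? At 50% of the stretch of the path in which the bonds change the electronic energy at B3LYP-D3(BJ)/def2-SVP in the gas phase is 48.0 kcal/mol above the minimum at the reactant end of the path, with Si1-C9 at 2.31 Å (bond order 0.26), Si1-C5 at 2.30 Å (0.30).

Where, then, does the transition state lie? The transition state lies at 52% of the stretch of the path in which the bonds change. Judged by how far the bond changes have come, the transition state is central. How high does it stand? The calculation gives a barrier of 48.1 kcal/mol in electronic energy above the minimum at the reactant end of the path at B3LYP-D3(BJ)/def2-SVP in the gas phase. Beside that value stands a barrier of 45.6 kcal/mol in electronic energy above the minimum at the reactant end of the path at ωB97M-V/def2-TZVP//B3LYP-D3(BJ)/def2-SVP in the gas phase.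

Along the path the bonds change in one stage. Now keep your eye on Si1-C9 and Si1-C5 along the way toward the product side. At 76% of the stretch of the path in which the bonds change the electronic energy at B3LYP-D3(BJ)/def2-SVP in the gas phase is 39.5 kcal/mol above the minimum at the reactant end of the path, with Si1-C9 at 2.07 Å (bond order 0.61), Si1-C5 at 2.59 Å (0.10).

The point at 76% of that stretch is not the path's end: its energy stands 36.1 kcal/mol above the minimum at the product end of the path. The step carries a 3.4 kcal/mol reaction energy in electronic energy between the minima at the two ends of the path at B3LYP-D3(BJ)/def2-SVP in the gas phase.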